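`CCC[C:2]#[N+:7][S-:5].C[C:3](CC#N)=[CH2:1]>>CCC[C:2]1=[N:7][S:5][C@@:3](C)(CC#N)[CH2:1]1`

`CCC[C:2]#[N+:7][S-:5].C[C:3](C)=[CH2:1]>>CCC[C:2]1=[N:7][S:5][C:3](C)(C)[CH2:1]1`

Each of the two reactions drawn here, read from left to right, is a 1,3-dipolar cycloaddition of a nitrile sulfide to an alkene.

The same nitrile sulfide enters the cyanomethyl member and the methyl member: a propyl group stands on C2, and the chain C2, N7, S5 carries a formal positive charge on N7 and a formal negative charge on S5. Its partner in each member is an alkene whose C1 end is a methylene and whose C3 end bears two groups, one of them a methyl group in both members. Two bonds form in each reaction, C2-C1 and S5-C3, and neither reaction breaks a bond as drawn. C1-C3 drops to a single bond, and C2-N7, drawn triple in the nitrile sulfide, is drawn double in the product. The one group that is changed is the second group on C3: a cyanomethyl group in the cyanomethyl member, a second methyl group in the methyl member. It sits directly on C3, an atom that gains a bond. Each product is a neutral five-membered ring holding one sulfur and one nitrogen next to each other. In the product of the cyanomethyl member, C3 is a stereocentre, drawn with one configuration; in the product of the methyl member, C3 bears two methyl groups.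

A gap is called only where it is larger than 1.0 kcal/mol; both members' barriers are counted from the separated molecules; every barrier below is an electronic energy in the gas phase; no structure is optimised anew for either level: the geometries are those of B3LYP-D3(BJ)/def2-SVP.

The barriers at B3LYP-D3(BJ)/def2-SVP are 3.0 kcal/mol for the cyanomethyl member and 6.0 kcal/mol for the methyl member; the cyanomethyl member's is the lower by 3.0 kcal/mol.

At B3LYP-D3(BJ)/def2-TZVP one finds a barrier of 6.9 kcal/mol for the cyanomethyl member and of 9.1 kcal/mol for the methyl member, a gap of 2.2 kcal/mol with the cyanomethyl member as the lower.

Set against B3LYP-D3(BJ)/def2-SVP, B3LYP-D3(BJ)/def2-TZVP moves the cyanomethyl member's barrier by +3.9 kcal/mol and the methyl member's by +3.1 kcal/mol: the gap (the methyl member's barrier less the cyanomethyl member's) goes from +3.0 kcal/mol to +2.2 kcal/mol and so moves by 0.8 kcal/mol.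

Among 523 counted pairs that 366 reactions of the class form, a barrier's move has a median size of 2.7 kcal/mol, a gap's move one of 0.3 kcal/mol, and eight of ten gaps move by no more than 0.8 kcal/mol; 284 of the pairs have a gap that is called at B3LYP-D3(BJ)/def2-SVP: at B3LYP-D3(BJ)/def2-TZVP the order is kept in 254 of these, turned round in none and too close to call in 30; the count takes in this pair too.

With a further pair of the class in view, take the gap at B3LYP-D3(BJ)/def2-SVP as the estimate of the gap at B3LYP-D3(BJ)/def2-TZVP, usually to within 0.8 kcal/mol; a barrier by itself moves by 2.7 kcal/mol in the median, at least twice as far as a gap (0.3 kcal/mol); these numbers are on the change of level alone, not on how true either level is.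

Worked on this pair: a move of 0.8 kcal/mol, within the allowance of 0.8 kcal/mol; the cyanomethyl member has the lower barrier at B3LYP-D3(BJ)/def2-SVP and at B3LYP-D3(BJ)/def2-TZVP alike: the order holds.

How often such an estimate holds was counted on some computed cases of the class; for further cases it may hold less often.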